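`c1ccc([CH2:10]/[CH:9]=[CH:3]\[CH:5]=[CH:4]/[CH:1]=[CH2:8])nc1>>c1ccc(/[CH:10]=[CH:9]/[CH:3]=[CH:5]\[CH:4]=[CH:1]/[CH3:8])nc1`

`NC(=O)[CH2:10]/[CH:9]=[CH:3]\[CH:5]=[CH:4]/[CH:1]=[CH2:8]>>NC(=O)/[CH:10]=[CH:9]/[CH:3]=[CH:5]\[CH:4]=[CH:1]/[CH3:8]`

As drawn, from left to right, either reaction is a [1,7]-sigmatropic hydrogen shift.

Same in both: an open-chain triene of seven carbons, running C10, C9, C3, C5, C4, C1, C8, with double bonds drawn at C9-C3, C5-C4 and C1-C8. C8 is a terminal methylene carbon, and C10 is a saturated carbon carrying H10. In both reactions the H10-C10 bond breaks and the H10-C8 bond forms. Along the chain, C10-C9, C3-C5 and C4-C1 each rise to a double bond, while C9-C3, C5-C4 and C1-C8 each drop to a single bond.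

The one thing changed is the group on C10. In the 2-pyridyl member it is a pyridine ring, joined through the ring carbon next to the ring nitrogen. That ring has six atoms, one of them nitrogen. In the carbamoyl member it is a carbonyl carbon carrying an oxygen and an amino group. In each case the group sits directly on a reacting atom, the one whose bond to H10 breaks.

The products are the shifted trienes: C8 is now a methyl carbon, and C10 is a doubly bonded carbon with one hydrogen, still bearing the 2-pyridyl or the carbamoyl group.

Both members' barriers are counted from the reactant at its lowest located minimum; which barrier is the lower is said only for gaps over 1.0 kcal/mol; the energies at both levels rest on the geometries optimised at B3LYP-D3(BJ)/def2-SVP; the barriers are given in electronic energy, in the gas phase.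

At B3LYP-D3(BJ)/def2-SVP, the 2-pyridyl member has a barrier of 17.2 kcal/mol and the carbamoyl member one of 18.9 kcal/mol, a gap of 1.7 kcal/mol with the 2-pyridyl member as the lower.

The 2-pyridyl member's barrier stands at 19.2 kcal/mol and the carbamoyl member's at 21.4 kcal/mol at B3LYP-D3(BJ)/def2-TZVP: the two lie 2.2 kcal/mol apart, and the 2-pyridyl member has the lower barrier.

The change from B3LYP-D3(BJ)/def2-SVP to B3LYP-D3(BJ)/def2-TZVP moves the 2-pyridyl member's barrier by +2.0 kcal/mol and the carbamoyl member's by +2.5 kcal/mol; the gap, the carbamoyl member's barrier less the 2-pyridyl member's, goes from +1.7 kcal/mol to +2.2 kcal/mol: a move of 0.5 kcal/mol.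

Across 164 counted pairs of 66 reactions in this class, the same change of level moves a barrier by 2.1 kcal/mol in the median and a pair's gap by 0.2 kcal/mol, sizes without sign; eight of ten gaps move by 0.4 kcal/mol or less; counted over the 102 pairs whose gap is called at B3LYP-D3(BJ)/def2-SVP: the same order at B3LYP-D3(BJ)/def2-TZVP in 89, the other order in none, too close to call in 13; this pair is one of those counted.

For a further pair of this class, the gap at B3LYP-D3(BJ)/def2-TZVP is usually found within 0.4 kcal/mol of the gap at B3LYP-D3(BJ)/def2-SVP; the barriers themselves move at least twice as far: 2.1 kcal/mol in the median against 0.2 kcal/mol; the 0.4 kcal/mol comes from the spread of the gaps' moves and says nothing of the error of either level.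

This pair's own move of the gap, 0.5 kcal/mol, lies beyond the 0.4 kcal/mol that covers eight cases of ten; and the order stands: the lower barrier is the 2-pyridyl member's at B3LYP-D3(BJ)/def2-SVP and at B3LYP-D3(BJ)/def2-TZVP.

How often such an estimate holds was counted on some computed cases of the class; for further cases it may hold less often.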